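`O=C[CH2:3][C:2]([N:7]=[CH2:6])=[CH2:1]`

A: In this step, which bonds change between which atoms, how far is its barrier corrected, and what margin do I keep on a further step of the same sort?

B: Begin with the drawing, where an aldehyde group sits next to C3 and an imine nitrogen, N7, sits on C2: `O=C[CH2:3][C:2]([N:7]=[CH2:6])=[CH2:1]>>O=C[CH2:3][CH2:1][C-:2]=[N+:7]=[CH2:6]`. The steps classed with this one are steps that start from one molecule, taken from a public data set and computed anew; they share one pattern of bonds with it: a carbon-carbon bond forms, a carbon-carbon bond breaks, a carbon-nitrogen single bond becomes a double bond and a carbon-carbon double bond becomes a single bond. The sorting looks at the changing bonds and at which of them share an atom, at nothing beyond in the molecule; the members hold up to 10 non-hydrogen atoms. The reactant is one open-chain molecule. C2 carries a double bond to C1, a methylene end, along with single bonds to N7 and C3. C3 is a methylene group linking C2 to the aldehyde carbon. N7 bears a double bond to C6, a second methylene end. In the step, C2-C3 breaks and C1-C3 forms, so C3 changes its partner from C2 to C1. C1-C2 drops to a single bond, and C2-N7 rises to a double bond. At the saddle point, three of the five labelled atoms form a ring; the other labelled atoms lie outside it. New in the product is an open chain in which C1 bears C3 as a neighbour, C2 bears a formal negative charge with C1 and N7 as its two neighbours, and N7 bears a formal positive charge between its double bonds to C2 and C6. One level throughout, B3LYP-D3(BJ)/def2-SVP, gas phase, geometries and harmonic frequencies included; in this class one molecule passes through the saddle point; each barrier is taken from the minimum at the reactant end of the path. Vibrations keep half a quantum each even at absolute zero: the zero-point energy; its change on the way to the saddle point goes into the barrier. -2.0 kcal/mol: that is the correction of this step, whose barrier is 74.2 kcal/mol in electronic energy and 72.2 kcal/mol with zero-point energy. In the 110 steps counted for this class the median correction is -2.0 kcal/mol, four in five from -2.6 kcal/mol to -1.6 kcal/mol; this step's correction lies inside that range. With only the electronic barrier of a further step in hand: take off 2.0 kcal/mol, keep 0.6 kcal/mol as margin; at least four of five counted steps lay inside. Here: 74.2 kcal/mol less 2.0 kcal/mol leaves 72.2 kcal/mol, against 72.2 kcal/mol computed: 0.0 kcal/mol apart, inside the margin.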